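Two different groups on one alkene carbon are all that separates these reactions. The cyclobutyl member runs `C=CC[N+:3](=[CH2:6])[O-:1].C1CC([CH:9]=[CH2:5])C1>>C=CC[N:3]1[CH2:6][CH2:5][C@H:9](C2CCC2)[O:1]1`, and the dimethylcarbamoyl member runs `C=CC[N+:3](=[CH2:6])[O-:1].CN(C)C(=O)[CH:9]=[CH2:5]>>C=CC[N:3]1[CH2:6][CH2:5][C@@H:9](C(=O)N(C)C)[O:1]1`. The nitrone `C=CC[N+:3](=[CH2:6])[O-:1]` is common to both: it has an allyl group on N3, a methylene carbon at C6 and the oxygen O1. On the alkene, C5 is a plain methylene end and C9 carries the group that varies. C6-C5 forms at one end and O1-C9 forms at the other, and a ring of five atoms closes. The change sits directly on C9, an atom that gains a bond.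

The forecaster reasoned that a saturated ring would give the alkene no pi system to pull down its empty orbital. The amide carbonyl should pull that orbital down, and it should also spread the negative character developing on the alkene. The forecaster judged the amide a weak acceptor because its nitrogen lone pair would push density back into the carbonyl. The forecaster expected the lower barrier for the dimethylcarbamoyl member, and it expected a moderate gap from so weak an activator.

Unless something else is named, an energy here is an electronic energy at ωB97M-V/def2-TZVP on geometries from B3LYP-D3(BJ)/def2-SVP in the gas phase and a barrier is counted from the separated molecules. Each member's transition state is the endo one; the exo paths are not compared here. The blind forecast that the dimethylcarbamoyl member would have the lower barrier holds: the barrier in electronic energy above the separated molecules at ωB97M-V/def2-TZVP//B3LYP-D3(BJ)/def2-SVP in the gas phase for the dimethylcarbamoyl member, 4.9 kcal/mol, is lower than that for the cyclobutyl member, 11.5 kcal/mol. On the size of the difference, the blind forecast of 2.5 kcal/mol for the gap by which the dimethylcarbamoyl member would lie below the other, both barriers taken in electronic energy above the separated molecules at ωB97M-V/def2-TZVP//B3LYP-D3(BJ)/def2-SVP in the gas phase, came out 4.1 kcal/mol too small. From one member to the other, the barrier in electronic energy above the separated molecules at ωB97M-V/def2-TZVP//B3LYP-D3(BJ)/def2-SVP in the gas phase of the cyclobutyl member lies 6.6 kcal/mol above that of the dimethylcarbamoyl member.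

Now to the transition states. The group stands on C9. The bond to ask about next is O1-C9. In the optimised structures, O1-C9 at the transition state of the dimethylcarbamoyl member, 2.24 Å, is longer than that bond at the transition state of the cyclobutyl member, 2.19 Å. Bond orders are Wiberg bond orders in the IAO basis, at B3LYP-D3(BJ)/def2-SVP. The share of its change in bond order that O1-C9 has made at the transition state of the dimethylcarbamoyl member, 30%, and that at the transition state of the cyclobutyl member, 33%, are about the same.

At the other end of the alkene stands C6-C5, the bond joining the two methylene carbons. C6-C5 stands at 46% of its change in bond order at the transition state of the dimethylcarbamoyl member, and C6-C5 stands at 41% of its change in bond order at the transition state of the cyclobutyl member. The transition state is early in both members.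

The step ends in the ring products `C=CC[N:3]1[CH2:6][CH2:5][C@@H:9](C(=O)N(C)C)[O:1]1` and `C=CC[N:3]1[CH2:6][CH2:5][C@H:9](C2CCC2)[O:1]1`. Here the reaction energy in electronic energy between the separate, relaxed molecules of the two sides at ωB97M-V/def2-TZVP//B3LYP-D3(BJ)/def2-SVP in the gas phase for the dimethylcarbamoyl member, -37.7 kcal/mol, and that for the cyclobutyl member, -37.4 kcal/mol, are about the same. Back at the transition state, C6-C5 at the transition state of the dimethylcarbamoyl member, 2.06 Å, is shorter than that bond at the transition state of the cyclobutyl member, 2.16 Å.

Does the C6-C5 distance at the transition state go along with the barrier in this pair?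

In this pair the lower barrier in electronic energy above the separated molecules at ωB97M-V/def2-TZVP//B3LYP-D3(BJ)/def2-SVP in the gas phase goes with the shorter C6-C5 distance at the transition state.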